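What does the molecule on the left become, and which bonds change on the way to the one on the right?

Start with the groups at the reacting atoms in `C[N+:7]([CH-:6][C:4](CC#N)=[CH2:1])=[CH2:2]>>C[N:7]1[CH:6]=[C:4](CC#N)[CH2:1][CH2:2]1`: a methyl group sits on N7, and a cyanomethyl group sits on C4. The step drawn here, read from left to right, is a 1,5-electrocyclisation of a C-vinyl azomethine ylide. On the left, N7 bears a formal positive charge and a double bond to C2, a methylene end. Next to N7 stands C6, a carbon with one hydrogen and a formal negative charge, joined by a single bond to C4. C4 has a double bond to C1, the other methylene end. On the right stands a neutral molecule with a five-membered ring made of N7, C6, C4, C1 and C2. The new bond is C2-C1, and it closes that ring. No bond is gone from the drawing. N7-C2 drops to a single bond, C4-C1 drops to a single bond, and C6-C4 rises to a double bond.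

Electronic energies in the gas phase are used throughout; one set of geometries, optimised at B3LYP-D3(BJ)/def2-SVP, serves both levels; reaction energies are differences between the reactant and the product, each at its lowest located minimum. This step's reaction energy reads -38.7 kcal/mol at B3LYP-D3(BJ)/def2-SVP and -44.7 kcal/mol at ωB97M-V/def2-TZVP; the shift is -6.0 kcal/mol. Over 124 counted steps of this class, the shift has a median of -6.4 kcal/mol, eight of ten from -8.1 kcal/mol to -3.9 kcal/mol; this step, one of those counted, lies inside that span. For a further step in this class, take 6.4 kcal/mol off its reaction energy at B3LYP-D3(BJ)/def2-SVP to estimate the one at ωB97M-V/def2-TZVP, with a margin of 2.5 kcal/mol (how far the span above reaches from its median); the margin tells how well the one level can stand in for the other in this class, not how accurate either is. This step by the rule: -38.7 kcal/mol less 6.4 kcal/mol comes to -45.1 kcal/mol; at ωB97M-V/def2-TZVP the calculation gives -44.7 kcal/mol; 0.4 kcal/mol apart, inside the margin.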